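Student: I keep seeing several numbers for the barrier of one step, so what does "the barrier" actually mean here?

Tutor: Take the drawing: `c1cc(SCC(O[C@@H]2C[C@@](C=C)([C@@H](O)[C@H](C)[C@@]34CC[C@@H](C)[C@]2(C)[C@@H]3C(=O)CC4)C)=O)n[n:2]c1.[CH3:1][Cl:3]>>[C@H]12C(CC[C@]32[C@H]([C@@H]([C@](C=C)(C[C@@H](OC(=O)CSc2ccc[n+:2](n2)[CH3:1])[C@]1(C)[C@H](C)CC3)C)O)C)=O.[Cl-:3]`. The substrate carries a six-membered ring with two adjacent nitrogen atoms. N2 is one of these, bonded to a ring carbon bearing hydrogen and to the other ring nitrogen. That other nitrogen is bonded to the ring carbon that bears sulfur, and the sulfur is linked through a methylene group to an ester on the polycyclic skeleton. In chloromethane, C1 carries three hydrogens and Cl3. In the product, N2 bears C1 and a formal positive charge, and Cl3 is a chloride anion. N2-C1 forms and C1-Cl3 breaks.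

The step is a halide displacement at carbon by the ring nitrogen of a pyridine-type ring.

Three questions are open. How high is the saddle point? What becomes of that number in another kind of energy? Which zero stands under it?

To keep the numbers straight, the scale is gas-phase electronic energy, from the separated molecules, except where stated.

The origin of structures and energies is a neural network potential named OrbMol v2.

On that convention, the transition state carries a 26.2 kcal/mol barrier, in electronic energy, above the isolated molecules. The path was traced from one starting conformer.

Now the kind of energy. The treatment of low modes after Grimme places each vibration's entropy between that of a harmonic oscillator and that of a free rotor, the softer vibrations nearer the rotor, while zero-point energy and enthalpy stay harmonic. With that treatment in place, the barrier measured from the isolated molecules climbs by 13.8 kcal/mol once free energy (low modes after Grimme, 1 atm and 298 K) takes the place of electronic energy. The same transition state then carries a 40.0 kcal/mol barrier, in free energy, above the separate molecules.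

Now the zero. The two partners offer two of them: the molecules apart, or the pair in contact. For the pair, the saddle point shows a 35.1 kcal/mol barrier, in electronic energy, above the complex of the two partners. Set beside the first figure, counting from the complex of both partners instead of the separate molecules puts 8.9 kcal/mol on the electronic barrier. The free-energy counterpart for the pair is a 36.6 kcal/mol barrier, in free energy, above the complex of the two partners. The potential imitates ωB97M-V in def2-TZVPD.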